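In `C=CC(=O)[CH:9]([CH:8]=C)[NH2:2]` the carbon C9 carries four different neighbours: the hydrogen H9, the amino nitrogen N2, the vinyl carbon C8 and the carbonyl carbon of an enone unit. The drawn products are `C=CC(=O)[C-:9]=[NH2+:2]` and ethene, `C=[CH2:8]`. Reading the two sides against each other gives the bookkeeping of the step. C9-C8 breaks, which frees the vinyl group. C9-H9 breaks as well, and C8-H9 forms, so the hydrogen that stood on C9 ends on the departing vinyl carbon and completes ethene. C9 is left with two substituents only, the carbonyl carbon and N2, and is drawn with a negative formal charge beside a positive one on nitrogen; C9-N2 rises to a double bond. The enone unit keeps its connectivity on both sides of the arrow. Three atoms share all the bonds that are made and broken, namely C9, C8 and H9, and at the saddle point these reacting atoms form a ring of three atoms.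

Two bonds at one carbon are given up and one new bond is made in the same step. How high is the barrier of such an extrusion of ethene, and how much energy separates the two ends of the path? A further question concerns the number itself: by how much does it move when the energy is evaluated again at other levels?

The convention comes before any energy: the level is B3LYP-D3(BJ)/def2-SVP in the gas phase and the energies are given in electronic energy, unless something else is named; a barrier is counted from the minimum at the reactant end of the path. For the climb the calculation gives a 68.5 kcal/mol barrier in electronic energy above the minimum at the reactant end of the path at B3LYP-D3(BJ)/def2-SVP in the gas phase. For the balance of the step it gives a 46.5 kcal/mol reaction energy in electronic energy between the minima at the two ends of the path at B3LYP-D3(BJ)/def2-SVP in the gas phase.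

The same questions are then put again. The calculation gives a 68.4 kcal/mol barrier in electronic energy above the minimum at the reactant end of the path at B3LYP/def2-SVP//B3LYP-D3(BJ)/def2-SVP in the gas phase, and in electronic energy in the gas phase, the change from B3LYP-D3(BJ)/def2-SVP to B3LYP/def2-SVP//B3LYP-D3(BJ)/def2-SVP moves the barrier, counted from the minimum at the reactant end of the path, by 0.1 kcal/mol, which counts as about the same. The balance of the step is a 45.0 kcal/mol reaction energy in electronic energy between the minima at the two ends of the path at B3LYP/def2-SVP//B3LYP-D3(BJ)/def2-SVP in the gas phase.

Next comes a 73.3 kcal/mol barrier in electronic energy above the minimum at the reactant end of the path at M06-2X/def2-TZVP//B3LYP-D3(BJ)/def2-SVP in the gas phase. Set against the starting value, in electronic energy in the gas phase, the change from B3LYP-D3(BJ)/def2-SVP to M06-2X/def2-TZVP//B3LYP-D3(BJ)/def2-SVP raises the barrier, counted from the minimum at the reactant end of the path, by 4.7 kcal/mol. The calculation then gives a 48.3 kcal/mol reaction energy in electronic energy between the minima at the two ends of the path at M06-2X/def2-TZVP//B3LYP-D3(BJ)/def2-SVP in the gas phase.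

Then the calculation gives a 73.3 kcal/mol barrier in electronic energy above the minimum at the reactant end of the path at ωB97M-V/def2-TZVP//B3LYP-D3(BJ)/def2-SVP in the gas phase, and in electronic energy in the gas phase, the change from B3LYP-D3(BJ)/def2-SVP to ωB97M-V/def2-TZVP//B3LYP-D3(BJ)/def2-SVP raises the barrier, counted from the minimum at the reactant end of the path, by 4.7 kcal/mol. For the two ends of the path the calculation gives a 46.6 kcal/mol reaction energy in electronic energy between the minima at the two ends of the path at ωB97M-V/def2-TZVP//B3LYP-D3(BJ)/def2-SVP in the gas phase.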